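I start from the drawing: `CC(C)[N:4]1[C:2](=O)[CH2:7][C:8]1(C)C>>CC(C)[N:4]=[C:2]=O.C[C:8](C)=[CH2:7]`. N4 carries an isopropyl group. C2 carries the carbonyl oxygen. C8 carries two methyl groups. C7 is a plain methylene, bonded to C2 and C8. The ring in the reactant has four atoms. Now I read the changes. C7-C2 breaks. C8-N4 breaks. C7-C8 rises to a double bond, and N4-C2 rises to a double bond. The step drawn here, read from left to right, is a [2+2] cycloreversion of a beta-lactam to an alkene and an isocyanate.

One saddle point lies on this path. How high is it? And which number do I call its barrier? I settle the convention now. Unless something else is named, barriers are counted from the reactant at its lowest located minimum and given in electronic energy, in the gas phase, at ωB97M-V/def2-TZVP//B3LYP-D3(BJ)/def2-SVP. The calculation gives a barrier of 53.0 kcal/mol at ωB97M-V/def2-TZVP//B3LYP-D3(BJ)/def2-SVP in the gas phase, in electronic energy, above the reactant at its lowest located minimum. That is my starting value.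

Now I walk through the kinds of energy. Zero-point energy comes in, and I write down a barrier of 50.0 kcal/mol at ωB97M-V/def2-TZVP//B3LYP-D3(BJ)/def2-SVP in the gas phase, in electronic energy with zero-point energy, above the reactant at its lowest located minimum. Beside it I note a shift: at B3LYP-D3(BJ)/def2-SVP in the gas phase, electronic energy with zero-point energy in place of electronic energy lowers the barrier, counted from the reactant at its lowest located minimum, by 3.0 kcal/mol. The enthalpy of activation is the enthalpy of the saddle point minus that of the reactant: electronic energy plus zero-point and thermal energy, at constant pressure. For this step I take a barrier of 50.4 kcal/mol at ωB97M-V/def2-TZVP//B3LYP-D3(BJ)/def2-SVP in the gas phase, in enthalpy, above the reactant at its lowest located minimum. Again I note the shift: at B3LYP-D3(BJ)/def2-SVP in the gas phase, enthalpy in place of electronic energy lowers the barrier, counted from the reactant at its lowest located minimum, by 2.6 kcal/mol. Free energy follows, with a barrier of 49.5 kcal/mol at ωB97M-V/def2-TZVP//B3LYP-D3(BJ)/def2-SVP in the gas phase, in free energy (harmonic, 1 atm), above the reactant at its lowest located minimum as its value. Its shift I record too: at B3LYP-D3(BJ)/def2-SVP in the gas phase, free energy (harmonic, 1 atm) in place of electronic energy lowers the barrier, counted from the reactant at its lowest located minimum, by 3.5 kcal/mol. Now the treatment of low modes, where I find a barrier of 49.4 kcal/mol at ωB97M-V/def2-TZVP//B3LYP-D3(BJ)/def2-SVP in the gas phase, in free energy (low modes after Grimme, 1 atm), above the reactant at its lowest located minimum. Here the shift runs like this: at B3LYP-D3(BJ)/def2-SVP in the gas phase, free energy (low modes after Grimme, 1 atm) in place of electronic energy lowers the barrier, counted from the reactant at its lowest located minimum, by 3.6 kcal/mol. Then the standard state. I write down a barrier of 49.5 kcal/mol at ωB97M-V/def2-TZVP//B3LYP-D3(BJ)/def2-SVP in the gas phase, in free energy (harmonic, 1 M), above the reactant at its lowest located minimum. Its partner with the treated low modes is a barrier of 49.4 kcal/mol at ωB97M-V/def2-TZVP//B3LYP-D3(BJ)/def2-SVP in the gas phase, in free energy (low modes after Grimme, 1 M), above the reactant at its lowest located minimum.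

Now I hold the geometries still and turn to the level of theory. Keeping the structures of the saddle point and of the minima on both sides as B3LYP-D3(BJ)/def2-SVP gave them, the barrier in electronic energy above the reactant at its lowest located minimum in the gas phase is 50.2 kcal/mol at B3LYP-D3(BJ)/def2-SVP, 48.0 kcal/mol at B3LYP-D3(BJ)/6-31G(d), 52.4 kcal/mol at M06-2X/def2-TZVP, 59.9 kcal/mol at ωB97X-D/def2-SVP and 53.0 kcal/mol at ωB97M-V/def2-TZVP. I take each shift in turn. In electronic energy in the gas phase, the change from B3LYP-D3(BJ)/def2-SVP to B3LYP-D3(BJ)/6-31G(d)//B3LYP-D3(BJ)/def2-SVP lowers the barrier, counted from the reactant at its lowest located minimum, by 2.2 kcal/mol. Then, in electronic energy in the gas phase, the change from B3LYP-D3(BJ)/def2-SVP to M06-2X/def2-TZVP//B3LYP-D3(BJ)/def2-SVP raises the barrier, counted from the reactant at its lowest located minimum, by 2.2 kcal/mol. Then, in electronic energy in the gas phase, the change from B3LYP-D3(BJ)/def2-SVP to ωB97X-D/def2-SVP//B3LYP-D3(BJ)/def2-SVP raises the barrier, counted from the reactant at its lowest located minimum, by 9.7 kcal/mol.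

Solvent comes last. The barrier, counted from the reactant at its lowest located minimum, moves by 0.5 kcal/mol on the way from the gas phase into a conductor-like polarizable continuum model of acetonitrile, at B3LYP-D3(BJ)/def2-SVP, in electronic energy: the two values count as about the same. Next, the barrier, counted from the reactant at its lowest located minimum, moves by 0.2 kcal/mol on the way from the gas phase into a conductor-like polarizable continuum model of toluene, at B3LYP-D3(BJ)/def2-SVP, in electronic energy: the two values count as about the same. Then, the barrier, counted from the reactant at its lowest located minimum, moves by 0.3 kcal/mol on the way from the gas phase into the SMD (solvation model based on density) continuum model of toluene, at B3LYP-D3(BJ)/def2-SVP, in electronic energy: the two values count as about the same.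

Where does the path end? The step has a reaction energy of 14.2 kcal/mol at ωB97M-V/def2-TZVP//B3LYP-D3(BJ)/def2-SVP in the gas phase, in electronic energy, between the minima at the two ends of the path. The step also has a reaction energy of 12.7 kcal/mol at B3LYP-D3(BJ)/def2-SVP in the gas phase, in electronic energy, between the minima at the two ends of the path.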